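In `C/[CH:7]=[N:8]/N.O=[CH:1][NH:4]O>>C[CH:7]([N:8](N)[CH:1]=O)[NH:4]O`, C7 carries a methyl group and one hydrogen, N8 carries an amino group, C1 carries one hydrogen and a doubly bonded oxygen, and N4 carries one hydrogen and a hydroxyl group. Its class: steps of two public data sets, computed anew, in which bonds between the same elements form, break and change their order in the same pattern.

The molecule with the double bond between C7 and N8 is the hydrazone of acetaldehyde. The other molecule is a formamide with a hydroxyl group on its nitrogen, and N4-C1 is its amide bond, joining the formyl carbon to that nitrogen. The step brings these two molecules into one. C7-N4 forms, N8-C1 forms, N4-C1 breaks, and C7-N8 drops to a single bond. The formyl group thus passes from N4 to N8, and the nitrogen that carried it, with its hydroxyl group, ends up on C7. At the saddle point the reacting atoms form a ring of four atoms, running C7, N8, C1, N4. The nitrogen-nitrogen bond of the hydrazone, the nitrogen-oxygen bond of the hydroxyl group and the carbon-oxygen double bond of the formyl group are drawn alike on both sides, and every hydrogen stays on the atom that carries it in the reactants. In the open-chain product, C7 now bears the methyl group, its hydrogen and two nitrogens; N8 bears the amino group, the formyl group and C7; N4 bears its hydrogen, the hydroxyl group and C7.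

Both barriers are electronic energies in the gas phase, counted from the separated molecules, on geometries from B3LYP-D3(BJ)/def2-SVP. This step's barrier is 47.3 kcal/mol at B3LYP/def2-SVP and 41.2 kcal/mol at B3LYP-D3(BJ)/def2-SVP: it moves by -6.1 kcal/mol. Its class, 106 steps computed alike, has a median of -6.7 kcal/mol for that change, with eight of ten from -8.1 kcal/mol to -5.1 kcal/mol: this step lies inside that span. What to allow for on a next step of this class computed alike: 1.6 kcal/mol around the barrier at B3LYP/def2-SVP with the class's median added, as in eight of ten or more of these steps. On this step itself 47.3 kcal/mol with the median added gives 40.6 kcal/mol, 0.6 kcal/mol from the 41.2 kcal/mol at B3LYP-D3(BJ)/def2-SVP: within that allowance; taken as it is, the barrier at B3LYP/def2-SVP misses that at B3LYP-D3(BJ)/def2-SVP by 6.1 kcal/mol; this step is one of the 106 steps counted.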